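`C[C:9](=[O:1])[C@H:6](c1ccccn1)[SiH:8](C)C>>C/[C:9]([O:1][SiH:8](C)C)=[CH:6]\c1ccccn1`

`C[C:9](=[O:1])[C@H:6](c1cccnc1)[SiH:8](C)C>>C/[C:9]([O:1][SiH:8](C)C)=[CH:6]\c1cccnc1`

As drawn, from left to right, either reaction is a 1,3-shift of a silyl group from carbon to oxygen.

Notes to self. Common to both members: the reactant is a ketone, an acetyl group whose carbonyl carbon C9 carries O1 and a methyl group and is bonded to C6. C6 is a saturated carbon with four substituents: C9, a hydrogen, a dimethylsilyl group attached through Si8, and a pyridine ring. Si8 carries two methyl groups and one hydrogen, and all three stay on it in the product. The drawn changes are the same in both reactions. Si8-O1 forms and Si8-C6 breaks. C6-C9 rises to a double bond and C9-O1 drops to a single bond. One thing separates the two reactions: the pyridyl group on C6. It sits directly on a reacting atom, C6, one end of the bond that breaks. The ring has six members, five carbons and one nitrogen. In the 2-pyridyl member the ring carbon bonded to C6 has the ring nitrogen as its neighbour; in the 3-pyridyl member one ring carbon stands between the two. Each product is a silyl enol ether: O1 links C9 to Si8, and C6 keeps its hydrogen and its pyridyl ring.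

The kind of energy and the medium stay the same throughout: electronic energy, in the gas phase; no structure is optimised anew for either level: the geometries are those of B3LYP-D3(BJ)/def2-SVP; which barrier is the lower is said only for gaps over 1.0 kcal/mol; for either member a barrier is the height above the reactant at its lowest located minimum.

At B3LYP-D3(BJ)/def2-SVP one finds a barrier of 27.0 kcal/mol for the 2-pyridyl member and of 29.7 kcal/mol for the 3-pyridyl member: the 2-pyridyl member has the lower barrier, by 2.7 kcal/mol.

At ωB97M-V/def2-TZVP, the 2-pyridyl member has a barrier of 25.1 kcal/mol and the 3-pyridyl member one of 27.0 kcal/mol: the two lie 1.9 kcal/mol apart, and the 2-pyridyl member has the lower barrier.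

Going from B3LYP-D3(BJ)/def2-SVP to ωB97M-V/def2-TZVP, the barrier of the 2-pyridyl member moves by -1.9 kcal/mol, that of the 3-pyridyl member by -2.7 kcal/mol; the gap between the two, counted as the 3-pyridyl member's barrier less the 2-pyridyl member's, changes from +2.7 kcal/mol to +1.9 kcal/mol, by 0.8 kcal/mol.

With 196 pairs of 185 reactions of this class counted, 3.4 kcal/mol is the median size of a barrier's move and 0.4 kcal/mol that of a gap's; eight of ten gaps move by 0.8 kcal/mol or less; the order that is called at B3LYP-D3(BJ)/def2-SVP, in 127 pairs, stands at ωB97M-V/def2-TZVP in 117, is turned round in none and is too close to call in 10; this pair is among those counted.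

Turning to a further pair of the class, the gap at B3LYP-D3(BJ)/def2-SVP stands for the gap at ωB97M-V/def2-TZVP, give or take 0.8 kcal/mol in eight cases of ten; a barrier by itself moves by 3.4 kcal/mol in the median, at least twice as far as a gap (0.4 kcal/mol); how true either level is lies outside these numbers.

This pair's own move of the gap, 0.8 kcal/mol, lies within the 0.8 kcal/mol that covers eight cases of ten; and the order stands: the lower barrier is the 2-pyridyl member's at B3LYP-D3(BJ)/def2-SVP and at ωB97M-V/def2-TZVP.

How often such an estimate holds was counted on some computed cases of the class; for further cases it may hold less often.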